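The bonds at stake in `N#C[C:6]1(C#N)[CH2:3][N:2]1c1cccnc1>>N#C[C-:6](C#N)[N+:2](c1cccnc1)=[CH2:3]` are C6-C3, which breaks, and N2-C3, which rises to a double bond. No new bond joins a fresh pair of atoms. As drawn, from left to right, this step is a ring opening of an aziridine to an azomethine ylide. The reactant holds a three-membered ring of one nitrogen and two carbons. Within that ring, N2 carries a pyridine ring, C3 is a methylene carbon with two hydrogens, and C6 bears two cyano groups. On the right-hand side the pyridine ring and both cyano groups appear unchanged, and the nitrogen stays joined to the carbon with the cyano groups by a single bond. N2 now has a formal positive charge and C6 a formal negative charge, while the molecule as a whole is neutral on both sides. C3 stands as a terminal methylene on N2. The three atoms of the former ring therefore form an open chain, with N2 in the middle.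

Four things remain open from the drawing alone. How high is the barrier on the way from the ring to the chain? Where along the change of the bonds does the transition state stand? How many stages does the path run through? And how does the energy of the open chain compare with that of the ring? The answers come in the order of the path, starting from the ring.

For the path itself, what follows is electronic energy at B3LYP-D3(BJ)/def2-SVP in the gas phase wherever nothing else is named, with each barrier counted from the minimum at the reactant end of the path. Throughout, by bond order is meant the Wiberg bond order in the IAO basis. The atom pair to watch is C6-C3, the ring side that links the methylene carbon to the carbon with the cyano groups. 48% into the stretch of the path in which the bonds change, the electronic energy at B3LYP-D3(BJ)/def2-SVP in the gas phase stands at 23.3 kcal/mol above the minimum at the reactant end of the path; C6-C3 is 1.91 Å long (bond order 0.64).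

The next matter is the position of the energy maximum. The transition state lies at 64% of the stretch of the path in which the bonds change, and judged by how far the bond changes have come, the transition state is central. In the calculation, the step has a barrier in electronic energy above the minimum at the reactant end of the path at B3LYP-D3(BJ)/def2-SVP in the gas phase that comes to 25.0 kcal/mol. Beside it stands a barrier in electronic energy above the minimum at the reactant end of the path at ωB97M-V/def2-TZVP//B3LYP-D3(BJ)/def2-SVP in the gas phase that comes to 33.1 kcal/mol. On the same scale of progress, where does C6-C3 reach the midpoint of its change? C6-C3 reaches half of its change at 58% of the stretch of the path in which the bonds change. And the number of stages? The path runs in one stage.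

The next place to look at lies beyond the saddle point, and the bond in view is again C6-C3. 99% into the stretch of the path in which the bonds change, the electronic energy at B3LYP-D3(BJ)/def2-SVP in the gas phase stands at 20.6 kcal/mol above the minimum at the reactant end of the path; C6-C3 is 2.20 Å long (bond order 0.27). At 99% of that stretch the path is not yet at its end: the energy there lies 21.2 kcal/mol above the minimum at the product end of the path. The step as a whole has a reaction energy in electronic energy between the minima at the two ends of the path at B3LYP-D3(BJ)/def2-SVP in the gas phase that comes to -0.6 kcal/mol. On the same geometries the more reliable ωB97M-V/def2-TZVP gives this step a reaction energy of +7.3 kcal/mol. In electronic energy the step is therefore uphill, not downhill.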